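In `C[Si](C)(C)O/[CH:5]=[CH:4]/[CH2:3][O:9][C:7]#[N:1]` a cyanate group hangs on the methylene carbon C3 through O9, and a trimethylsilyloxy group sits on C5, the other end of the C4-C5 double bond. The nitrogen N1 is the free end of the cyanate, joined to O9 through C7. On the way to `C[Si](C)(C)O[C@@H:5]([CH:4]=[CH2:3])[N:1]=[C:7]=[O:9]` the bond N1-C5 forms and the bond O9-C3 breaks. C3-C4 rises to a double bond, C4-C5 drops to a single bond, N1-C7 drops from a triple to a double bond, and C7-O9 gains double-bond character. At the transition state the reacting atoms form a ring of six atoms. In the product the silyloxy group and the isocyanate group share C5, and the vinyl group is terminal.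

The forecaster reasoned that a cyanate group should take up the migrating allyl fragment easily. It reasoned that the allyl end would turn somewhat positive as the oxygen departs, and that the oxygen lone pair of the silyloxy group on C5 should steady this charge. From this a small barrier for a pericyclic shift was expected. The forecaster argued that a weak bond to oxygen would be traded for a strong carbon-oxygen double bond, so the product should be much the more stable side.

A convention comes before any energy: energies are given in electronic energy at ωB97M-V/def2-TZVP//B3LYP-D3(BJ)/def2-SVP in the gas phase, unless something else is named, and a barrier is counted from the reactant at its lowest located minimum. For this saddle point the calculation gives a barrier of 9.3 kcal/mol in electronic energy above the reactant at its lowest located minimum at ωB97M-V/def2-TZVP//B3LYP-D3(BJ)/def2-SVP in the gas phase. The blind forecast of 19.0 kcal/mol for the barrier in electronic energy above the reactant at its lowest located minimum at ωB97M-V/def2-TZVP//B3LYP-D3(BJ)/def2-SVP in the gas phase lies 9.7 kcal/mol over the calculated value. On the energy of the whole step, the blind forecast of -23.0 kcal/mol for the reaction energy in electronic energy between the separate, relaxed molecules of the two sides at ωB97M-V/def2-TZVP//B3LYP-D3(BJ)/def2-SVP in the gas phase lies 0.6 kcal/mol over the calculated value and counts as a hit.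

The starting point of the count can be moved. Counting along the path itself leads to a barrier of 9.2 kcal/mol in electronic energy above the minimum at the reactant end of the path at ωB97M-V/def2-TZVP//B3LYP-D3(BJ)/def2-SVP in the gas phase.

The level of theory can be changed on the same geometries: the barrier in electronic energy above the reactant at its lowest located minimum in the gas phase, always with the saddle point and the minima on both sides as optimised at B3LYP-D3(BJ)/def2-SVP, comes to 5.0 kcal/mol at B3LYP-D3(BJ)/def2-SVP, 3.7 kcal/mol at B3LYP-D3(BJ)/def2-TZVP, 7.8 kcal/mol at ωB97X-D/6-311+G(d,p) and 9.3 kcal/mol at ωB97M-V/def2-TZVP. For the triple-zeta basis with the geometry's own functional, set against B3LYP-D3(BJ)/def2-SVP, B3LYP-D3(BJ)/def2-TZVP//B3LYP-D3(BJ)/def2-SVP lowers the barrier, counted from the reactant at its lowest located minimum, by 1.3 kcal/mol, both in electronic energy in the gas phase. With the remaining functional, set against B3LYP-D3(BJ)/def2-SVP, ωB97X-D/6-311+G(d,p)//B3LYP-D3(BJ)/def2-SVP raises the barrier, counted from the reactant at its lowest located minimum, by 2.8 kcal/mol, both in electronic energy in the gas phase.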